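The forecaster could see structures and nothing else: the drawing of the step and the bonds that change, with no energy, length or bond order from the calculation. The step as drawn is `c1ccc([N+:3](=[CH2:1])[O-:2])cc1.CS[C:7]#[CH:4]>>CS[C:7]1=[CH:4][O:2][N:3](c2ccccc2)[CH2:1]1`. As drawn, from left to right, this step is a 1,3-dipolar cycloaddition of a nitrone to an alkyne. Partner A is `[CH2:1]=[N+:3]([O-:2])c1ccccc1`, which bears C1, O2 and N3, and partner B is `[CH:4]#[C:7]SC`, which bears C4 and C7. C1 and O2 are the two ends of the chain C1, N3, O2, while C4 and C7 are the carbons of the triple bond. The methylthio group stands on C7 and a phenyl group on N3. C1-C7 and O2-C4 form, and a ring of five atoms closes.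

What has to be known first? How high the barrier is. The forecaster reasoned that C1 would be the electrophilic end of the dipole and O2 the nucleophilic end. It expected the sulfur on C7 to push electron density onto C4, which would make C4 the nucleophilic end of the alkyne and C7 the electron-poor end. Pairing C1 with C7 and O2 with C4 should set like against like, so the forecaster judged the electronic matching to be poor. It concluded that this mismatch and the phenyl group on nitrogen should raise the barrier, and that the cost of bringing two molecules together should add to it.

What about the geometry? The forecaster thought C1-C7 should be the shorter forming bond, with O2-C4 lagging. It argued that the sulfur on C7 would make developing positive character at that carbon tolerable. It expected both bonds to be still extended with the alkyne already bending, and it judged that the transition state would stand in the middle of the reaction coordinate.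

Now the energies, and a convention comes with them: unless something else is named, an energy here is a free energy (harmonic, 1 atm) at ωB97M-V/def2-TZVP on geometries from B3LYP-D3(BJ)/def2-SVP in the gas phase and a barrier is counted from the separated molecules. For the climb to the saddle point, the calculation gives a barrier of 21.4 kcal/mol at ωB97M-V/def2-TZVP//B3LYP-D3(BJ)/def2-SVP in the gas phase, in free energy (harmonic, 1 atm), above the separated molecules. The blind forecast of 31.0 kcal/mol for the barrier in free energy (harmonic, 1 atm) above the separated molecules at ωB97M-V/def2-TZVP//B3LYP-D3(BJ)/def2-SVP in the gas phase was 9.6 kcal/mol too high. The whole step, from the two partners to the ring, comes to a reaction energy of -36.5 kcal/mol at ωB97M-V/def2-TZVP//B3LYP-D3(BJ)/def2-SVP in the gas phase, in free energy (harmonic, 1 atm), between the separate, relaxed molecules of the two sides.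

Is this a genuine saddle point on a single path? The optimised structure has a single imaginary frequency of 367i cm-1, and the path runs in one stage.

Which distances does it hold? The forming carbon-carbon bond comes out with a C1-C7 distance of 2.27 Å at the transition state. The forecast of 2.18 Å for C1-C7 was 0.09 Å too short, which counts as a hit. The bond to oxygen stands at an O2-C4 distance of 2.11 Å. The forecast of 2.30 Å for O2-C4 was 0.19 Å too long. The guess that C1-C7 would be the shorter forming bond does not hold: O2-C4 is the shorter one. In the finished ring the path arrives at a C1-C7 distance of 1.51 Å at the product end of the path and an O2-C4 distance of 1.37 Å.

How far have the bonds come at the saddle point? That takes a measure of bonding, and by bond order is meant the Wiberg bond order in the IAO basis, by charge the IAO charge, at B3LYP-D3(BJ)/def2-SVP. The new links carry a C1-C7 bond order of 0.29 at the transition state and an O2-C4 bond order of 0.31. In partner B the old triple bond shows a C7-C4 bond order of 2.43, and partner A shows a C1-N3 bond order of 1.40 beside an N3-O2 bond order of 1.22. The two forming bonds have made 29% of their change in bond order on average. The blind forecast that the transition state would be central does not hold: this is an early transition state.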